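Two bonds are at stake in `C[Si](C)(C)/[CH:8]=[CH:9]\[CH2:5][SiH3:6]>>C[Si](C)(C)[C@H:8]([CH:9]=[CH2:5])[SiH3:6]`: Si6-C8 forms and Si6-C5 breaks. As drawn, from left to right, this step is a 1,3-silyl shift of an allylsilane. The silyl group stands on C5 in the reactant and ends up on C8, the carbon that carries the trimethylsilyl group. C5 and C8 are both bonded to C9, so the silicon has to reach across that carbon. The double bond shifts as well: C9-C8 drops to a single bond and C5-C9 rises to a double bond. In the product C8 carries four different groups, namely a hydrogen, the trimethylsilyl group, the silyl group and a vinyl group.

How high is the saddle point between these two structures? And what does "the barrier" mean here, given that one saddle point can be quoted in several kinds of energy and at several levels? Which number belongs to which choice?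

To put a figure on the climb, a starting point has to be fixed: barriers are counted from the reactant at its lowest located minimum; unless something else is named they are given in electronic energy, in the gas phase, at ωB97M-V/def2-TZVP//B3LYP-D3(BJ)/def2-SVP. The climb for this step comes out as a 45.6 kcal/mol barrier in electronic energy above the reactant at its lowest located minimum at ωB97M-V/def2-TZVP//B3LYP-D3(BJ)/def2-SVP in the gas phase.

Zero-point energy is the first thing to bring in, and the step then stands at a 44.9 kcal/mol barrier in electronic energy with zero-point energy above the reactant at its lowest located minimum at ωB97M-V/def2-TZVP//B3LYP-D3(BJ)/def2-SVP in the gas phase. Enthalpy comes next, with a 44.3 kcal/mol barrier in enthalpy above the reactant at its lowest located minimum at ωB97M-V/def2-TZVP//B3LYP-D3(BJ)/def2-SVP in the gas phase. The quantity that goes into a rate constant comes after that: the gap between the saddle point and the starting minimum with heat and disorder both counted. The plain harmonic treatment gives a 46.0 kcal/mol barrier in free energy (harmonic, 1 atm) above the reactant at its lowest located minimum at ωB97M-V/def2-TZVP//B3LYP-D3(BJ)/def2-SVP in the gas phase. Changing the standard state gives a 46.0 kcal/mol barrier in free energy (harmonic, 1 M) above the reactant at its lowest located minimum at ωB97M-V/def2-TZVP//B3LYP-D3(BJ)/def2-SVP in the gas phase. Treating the low modes after Grimme gives a 45.7 kcal/mol barrier in free energy (low modes after Grimme, 1 atm) above the reactant at its lowest located minimum at ωB97M-V/def2-TZVP//B3LYP-D3(BJ)/def2-SVP in the gas phase. The same treatment with the other standard state gives a 45.7 kcal/mol barrier in free energy (low modes after Grimme, 1 M) above the reactant at its lowest located minimum at ωB97M-V/def2-TZVP//B3LYP-D3(BJ)/def2-SVP in the gas phase.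

Now keep the geometries and change only the level. With the saddle point and the minima on both sides kept as optimised at B3LYP-D3(BJ)/def2-SVP, the barrier in electronic energy above the reactant at its lowest located minimum in the gas phase comes to 48.2 kcal/mol at B3LYP-D3(BJ)/def2-SVP, 46.0 kcal/mol at M06-2X/6-311+G(d,p), 45.1 kcal/mol at PBE0-D3(BJ)/def2-SVP, 48.8 kcal/mol at ωB97X-D/def2-SVP and 45.6 kcal/mol at ωB97M-V/def2-TZVP. Taken level by level, set against B3LYP-D3(BJ)/def2-SVP, M06-2X/6-311+G(d,p)//B3LYP-D3(BJ)/def2-SVP lowers the barrier, counted from the reactant at its lowest located minimum, by 2.2 kcal/mol, both in electronic energy in the gas phase. Set against B3LYP-D3(BJ)/def2-SVP, PBE0-D3(BJ)/def2-SVP//B3LYP-D3(BJ)/def2-SVP lowers the barrier, counted from the reactant at its lowest located minimum, by 3.1 kcal/mol, both in electronic energy in the gas phase. Set against B3LYP-D3(BJ)/def2-SVP, ωB97X-D/def2-SVP//B3LYP-D3(BJ)/def2-SVP moves the barrier, counted from the reactant at its lowest located minimum, by 0.6 kcal/mol, which counts as about the same, both in electronic energy in the gas phase.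

Where does the step lead? The path shows a reaction energy of -1.5 kcal/mol in electronic energy between the minima at the two ends of the path at B3LYP-D3(BJ)/def2-SVP in the gas phase. The path shows a reaction energy of -2.2 kcal/mol in electronic energy between the minima at the two ends of the path at ωB97M-V/def2-TZVP//B3LYP-D3(BJ)/def2-SVP in the gas phase.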